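`C[C:2]1(C)[CH:1]=[C:3](c2cc(F)cc(F)c2)[CH:4]=[CH:5][S:6]1>>C[C:2](C)=[CH:1]/[C:3](c1cc(F)cc(F)c1)=[CH:4]\[CH:5]=[S:6]`

`CCOC(=O)[C:3]1=[CH:1][C:2](C)(C)[S:6][CH:5]=[CH:4]1>>CCOC(=O)/[C:3]([CH:1]=[C:2](C)C)=[CH:4]/[CH:5]=[S:6]`

The pair shown is made of two reactions of a single class: from left to right as drawn, a six-electron ring opening of a 2H-thiopyran, in which the bond from sulfur to the saturated ring carbon breaks, to an open-chain thiocarbonyl compound with a cis middle double bond each time.

Common to both: the left-hand side is a six-membered ring holding one sulfur atom, with two methyl groups on its saturated carbon. Same labels for both members. The ring runs S6, C2, C1, C3, C4, C5 and back to S6; C2 carries the two methyl groups, and the ring double bonds are C1-C3 and C4-C5. The right-hand side is an open chain, with the two methyl groups at one end on C2 and sulfur at the other end on C5.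

Now the bond changes, told once for both members. S6-C2 breaks, which opens the ring. S6-C5 rises to a double bond, C2-C1 rises to a double bond and C3-C4 rises to a double bond. C1-C3 drops to a single bond and C4-C5 drops to a single bond.

The one thing changed is the group on C3. The 3,5-difluorophenyl member has that aryl ring there, attached through a ring carbon; the ethoxycarbonyl member has the ester group there, attached through its carbonyl carbon. On both sides of each reaction the group sits directly on C3, an atom whose bonds to C1 and C4 both change, two bonds away from C2 and three away from S6.

Reaction energies are ranked with their signs, the more negative being the lower, and not ranked at 1.0 kcal/mol or less apart; in the solvent model no structure is relaxed again: reactants and products stand as optimised in the gas phase; neither the kind of energy nor the level changes: each number is an electronic reaction energy at B3LYP-D3(BJ)/def2-SVP; both reaction energies are defined alike: the difference between the reactant and the product, each at its lowest located minimum, with the left-hand side subtracted.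

In the gas phase, 13.2 kcal/mol is computed as the reaction energy of the 3,5-difluorophenyl member, 16.3 kcal/mol as that of the ethoxycarbonyl member; the two differ by 3.1 kcal/mol, with the 3,5-difluorophenyl member the lower.

For the reaction energy in a conductor-like polarizable continuum model of acetonitrile the calculation returns 11.7 kcal/mol for the 3,5-difluorophenyl member and 15.4 kcal/mol for the ethoxycarbonyl member; the difference comes to 3.7 kcal/mol, and the lower value belongs to the 3,5-difluorophenyl member.

On paper, the ethoxycarbonyl member's reaction forwards and the 3,5-difluorophenyl member's backwards add up to an exchange, whose energy is the ethoxycarbonyl member's reaction energy less the 3,5-difluorophenyl member's.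

The shifts from the gas phase to the conductor-like model of acetonitrile are -1.5 kcal/mol (the 3,5-difluorophenyl member) and -0.9 kcal/mol (the ethoxycarbonyl member); that takes the difference from +3.1 kcal/mol to +3.7 kcal/mol: a change of 0.6 kcal/mol.

Within the class (222 counted pairs from 205 reactions), the median sizes are 1.5 kcal/mol for the shift of a reaction energy and 0.6 kcal/mol for the change of a difference; in eight pairs out of ten the change stays at 1.3 kcal/mol or less; 181 pairs can be ranked in the gas phase, and in the conductor-like model of acetonitrile the ranking is unchanged in 173, reversed in none and lost, as too close, in 8; that count includes this pair.

Given a further pair from this class, take the difference in the conductor-like model of acetonitrile to be its value in the gas phase: within 1.3 kcal/mol of that value eight times out of ten; in 173 of the 181 ranked pairs the lower member stays the same; single reaction energies are shifted at least twice as much, 1.5 kcal/mol against 0.6 kcal/mol in the median; agreement between the two settings is counted; the accuracy of the continuum model is a separate matter.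

This pair's own difference changes by 0.6 kcal/mol between the two settings, within the rule's 1.3 kcal/mol; and the 3,5-difluorophenyl member keeps the lower reaction energy from the gas phase to the conductor-like model of acetonitrile.

How often such an estimate holds was counted on some computed cases of the class; for further cases it may hold less often.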